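`CC[C:6]#[N+:9][O-:1].FC(F)(F)[C:3]#[CH:2]>>CC[c:6]1[n:9][o:1][c:3](C(F)(F)F)[cH:2]1`

`CC[C:6]#[N+:9][O-:1].CO[C:3]#[CH:2]>>CC[c:6]1[n:9][o:1][c:3](OC)[cH:2]1`

Taken from left to right as drawn, each of the two reactions is a 1,3-dipolar cycloaddition of a nitrile oxide to an alkyne.

One group separates the two reactions: C3 carries a trifluoromethyl group in the trifluoromethyl member and a methoxy group, bound through its oxygen, in the methoxy member. On the left-hand side of each stands the same nitrile oxide, with an ethyl group on C6, C6 triple-bonded to N9, N9 bound to O1, a formal plus charge on N9 and a formal minus charge on O1. Beside it stands the alkyne: C2, bearing one hydrogen, triple-bonded to C3. On the right-hand side of each stands one neutral molecule built on a five-membered ring, which runs O1, N9, C6, C2, C3 and back to O1. Two bonds form, C6-C2 and O1-C3, and these close the ring. The triple bonds C6-N9 and C2-C3 are gone, each atom pair now joined by a ring bond, and the formal charges are gone as well. The changed group sits directly on C3, an atom whose bonds change: on the left-hand side C3 is an alkyne carbon, on the right-hand side a ring carbon bonded to O1 and C2.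

Gas phase and electronic energy are common to the four reaction energies; at neither level is a structure relaxed again: reactants and products stand as optimised at B3LYP-D3(BJ)/def2-SVP; two reaction energies within 1.0 kcal/mol of each other are too close to call; otherwise the more negative one is named as the lower; right-hand side less left-hand side, taken between the separate, relaxed molecules of the two sides: that is either member's reaction energy.

The reaction energies at B3LYP/def2-SVP are -78.6 kcal/mol (the trifluoromethyl member) and -85.7 kcal/mol (the methoxy member): the methoxy member is lower in reaction energy by 7.1 kcal/mol.

At B3LYP-D3(BJ)/def2-SVP, -83.6 kcal/mol is computed as the reaction energy of the trifluoromethyl member, -90.6 kcal/mol as that of the methoxy member: a difference of 7.0 kcal/mol, and the methoxy member lies lower.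

Run the methoxy member's reaction forwards and the trifluoromethyl member's backwards, on paper: the energy of that exchange is the methoxy member's reaction energy less the trifluoromethyl member's.

The trifluoromethyl member's reaction energy shifts by -5.0 kcal/mol between B3LYP/def2-SVP and B3LYP-D3(BJ)/def2-SVP; the methoxy member's shifts by -4.9 kcal/mol; the difference between the two changes by 0.1 kcal/mol, from -7.1 kcal/mol to -7.0 kcal/mol.

From 172 reactions of this class 245 pairs were formed and counted: 0.4 kcal/mol is the median size of a difference's change, 6.4 kcal/mol that of a reaction energy's shift; in eight pairs out of ten the change is 0.9 kcal/mol or less; for the 162 pairs that can be ranked at B3LYP/def2-SVP, the ranking at B3LYP-D3(BJ)/def2-SVP is the same in 144, reversed in none and too close to call in 18; the pairs counted for the class include this pair.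

On a further pair from this class, the difference at B3LYP/def2-SVP is kept as the estimate at B3LYP-D3(BJ)/def2-SVP, with 0.9 kcal/mol either way covering eight cases out of ten; the lower member stays the lower in 144 of 162 pairs that can be ranked; a difference changes by 0.4 kcal/mol in the median, a reaction energy on its own shifts by 6.4 kcal/mol: at least twice as much; the accuracy of either level is not what these counts test.

In this pair the difference changes by 0.1 kcal/mol, within the rule's 0.9 kcal/mol; the methoxy member stays the lower member, at B3LYP/def2-SVP and at B3LYP-D3(BJ)/def2-SVP.

How often such an estimate holds was counted on some computed cases of the class; for further cases it may hold less often.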